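Take the reaction as drawn, `CSc1ccc([N:1]=[N+:3]=[N-:8])cc1.CO[C:2]#[CH:9]>>CO[c:2]1[n:8][n:3][n:1](-c2ccc(SC)cc2)[cH:9]1`, and ask which bonds have to be made and which broken: N1-C9 and N8-C2 are the new bonds, and no bond breaks outright. As drawn, from left to right, this step is a 1,3-dipolar cycloaddition of an azide to an alkyne.

What are the two molecules? The left-hand one is built on a benzene ring with two groups opposite each other. One is a methylthio group, a sulfur atom carrying a methyl. The other is the azide chain, three nitrogens in a row: N1 is bonded to the ring carbon, N3 stands in the middle with a formal plus charge, and N8 is the end atom with a formal minus charge. The right-hand molecule has four heavy atoms: a methyl group sits on an oxygen, and that oxygen sits on C2. C2 is joined to C9 by a triple bond, and C9 carries a hydrogen.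

The two ends of the alkyne therefore differ, and so do the two ends of the azide. Which end meets which? As drawn, N1, the nitrogen that carries the benzene ring, meets C9, the carbon that carries the hydrogen. N8, which carries no other group, meets C2, the carbon that carries the methoxy group.

What is new in the product? It has a new five-membered ring of three nitrogens and two carbons, and it is drawn with no formal charges. In that ring, N1 bears the benzene ring, C2 the methoxy group and C9 its hydrogen.

Both barriers are electronic energies in the gas phase, counted from the separated molecules, on geometries from B3LYP-D3(BJ)/def2-SVP. This step's barrier is 24.8 kcal/mol at M06-2X/def2-TZVP and 22.1 kcal/mol at ωB97M-V/def2-TZVP: it moves by -2.7 kcal/mol. Of its class 132 steps are computed alike: for them that move has a median of -2.7 kcal/mol, and eight of ten lie between -3.2 kcal/mol and -2.3 kcal/mol: this step lies inside that span. A next step of this class computed alike: its barrier at M06-2X/def2-TZVP plus the class's median, give or take 0.5 kcal/mol, is what to expect at ωB97M-V/def2-TZVP: it held in eight of ten or more of these steps. For this step too the sum came within the allowance: 22.1 kcal/mol, 0.0 kcal/mol from its barrier at ωB97M-V/def2-TZVP; with nothing added the two barriers lie 2.7 kcal/mol apart; this step is one of the 132 steps counted.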